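When this pair reaches its transition state, which of the two new bonds has come further? Start from the drawing: `C/[CH:6]=[N+:3]1/CCC(=O)[N-:9]1.C1C[C:2](=[O:5])C1>>C[C@@H:6]1[N:3]2CCC(=O)[N:9]2[O:5][C:2]12CCC2`. The step drawn here, read from left to right, is a 1,3-dipolar cycloaddition of an azomethine imine to a carbonyl group. This way round is one of two ways in which these two partners could add; calculation alone does not settle which way such partners take in an experiment. Now the atoms: partner A is `C/[CH:6]=[N+:3]1/CCC(=O)[N-:9]1`, which bears N3, C6 and N9, and partner B is `[O:5]=[C:2]1CCC1`, which bears C2 and O5.

Read partner A from its ring. That ring has five atoms, two of them neighbouring nitrogens, and one of its carbons is a carbonyl carbon. N3 carries the formal positive charge and a double bond out of the ring to C6, which bears a methyl group and one hydrogen. N9 carries the formal negative charge and stands next to the ring's carbonyl carbon. Partner B is a ketone in a four-membered ring, with C2 as its carbonyl carbon, flanked by two ring methylene groups.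

What has to happen? C6-C2 forms and N9-O5 forms. C6-N3 drops to a single bond, and C2-O5 drops to a single bond. The product holds a new five-membered ring, and the four-membered ring shares one carbon with it. So you have open questions. Do the two new bonds keep pace? Does charge pass from one partner to the other? How high is the climb?

Take the geometry of the saddle point. The optimised structure has C6-C2 at 1.68 Å and N9-O5 at 2.07 Å at the transition state. Set beside these stand C6-C2 measuring 1.58 Å at the product end of the path and N9-O5 measuring 1.53 Å.

Lengths alone leave the progress of each bond open, so turn to bond orders: by bond order is meant the Wiberg bond order in the IAO basis, by charge the IAO charge, at B3LYP-D3(BJ)/def2-SVP. The bond order of N9-O5 at the transition state, 0.36, is smaller than that of C6-C2, 0.76. C6-C2 has made 82% of its change in bond order at the transition state, while N9-O5 has made 42% of its change in bond order. There is your answer to the opening question: at the transition state, N9-O5 is less advanced than C6-C2.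

Where does that put the saddle point between reactant and product? The two forming bonds have made 62% of their change in bond order on average at the transition state, and this is a late transition state.

And the charge? Partner A has given up 0.30 e of charge at the transition state, and partner B has taken up 0.30 e of charge at the transition state.

Now the energies: unless the sentence names something else, read every energy as electronic energy at ωB97M-V/def2-TZVP on geometries from B3LYP-D3(BJ)/def2-SVP in the gas phase and every barrier as measured from the separated molecules. The calculation gives a barrier of 27.2 kcal/mol at ωB97M-V/def2-TZVP//B3LYP-D3(BJ)/def2-SVP in the gas phase, in electronic energy, above the separated molecules. Where does the step end? It ends with an 11.9 kcal/mol reaction energy at ωB97M-V/def2-TZVP//B3LYP-D3(BJ)/def2-SVP in the gas phase, in electronic energy, between the separate, relaxed molecules of the two sides.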